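How high is the barrier of this step at each level of theory, and what reaction energy comes with it? The ring of atoms in which the bonds change has six members at the saddle point of `Br[C:8]([CH:3]=[CH2:4])=[CH2:7].C1CC([CH:2]=[O:9])C1>>Br[C:8]1=[CH:3][CH2:4][C@@H:2](C2CCC2)[O:9][CH2:7]1`: C4, C3, C8, C7, O9 and C2. As drawn, from left to right, this step is a hetero-Diels-Alder reaction of a diene with a heterodienophile.

The structures show what has to happen. C4-C2 forms and C7-O9 forms, and these new bonds join the two terminal carbons of the diene to the carbon and the oxygen of the aldehyde. C3-C8 rises to a double bond. C4-C3 drops to a single bond, C8-C7 drops to a single bond and C2-O9 drops to a single bond. Bromine stays on C8, and the cyclobutyl group stays on C2. The transition state is endo, with cyclobutyl as the reference group.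

The saddle point and the minima on both sides were optimised at B3LYP-D3(BJ)/def2-SVP in the gas phase, and every other level here is a single point on those geometries. Unless the sentence names something else, read every energy as electronic energy at B3LYP-D3(BJ)/def2-SVP in the gas phase and every barrier as measured from the separated molecules. What does the geometry's own level give? The calculation arrives at a 20.3 kcal/mol barrier at B3LYP-D3(BJ)/def2-SVP in the gas phase, in electronic energy, above the separated molecules. The step comes with a reaction energy of -29.5 kcal/mol at B3LYP-D3(BJ)/def2-SVP in the gas phase, in electronic energy, between the separate, relaxed molecules of the two sides.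

What do the other levels give? The first single point takes another basis set and yields a 19.4 kcal/mol barrier at B3LYP-D3(BJ)/6-31G(d)//B3LYP-D3(BJ)/def2-SVP in the gas phase, in electronic energy, above the separated molecules. For the step as a whole, it yields a reaction energy of -29.1 kcal/mol at B3LYP-D3(BJ)/6-31G(d)//B3LYP-D3(BJ)/def2-SVP in the gas phase, in electronic energy, between the separate, relaxed molecules of the two sides. With B3LYP-D3(BJ)/def2-SVP as the reference, B3LYP-D3(BJ)/6-31G(d)//B3LYP-D3(BJ)/def2-SVP moves the barrier, counted from the separated molecules, by no more than 0.9 kcal/mol, in electronic energy in the gas phase: the two values count as about the same.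

The next single point stays with that basis set and comes to a 27.8 kcal/mol barrier at B3LYP/6-31G(d)//B3LYP-D3(BJ)/def2-SVP in the gas phase, in electronic energy, above the separated molecules. From the same single point the step has a reaction energy of -22.9 kcal/mol at B3LYP/6-31G(d)//B3LYP-D3(BJ)/def2-SVP in the gas phase, in electronic energy, between the separate, relaxed molecules of the two sides. With B3LYP-D3(BJ)/def2-SVP as the reference, B3LYP/6-31G(d)//B3LYP-D3(BJ)/def2-SVP gives a barrier, counted from the separated molecules, that is 7.5 kcal/mol higher, in electronic energy in the gas phase.

A third basis set enters next, with a 24.2 kcal/mol barrier at B3LYP-D3(BJ)/def2-TZVP//B3LYP-D3(BJ)/def2-SVP in the gas phase, in electronic energy, above the separated molecules as its result. Its figure for the whole step is a reaction energy of -21.6 kcal/mol at B3LYP-D3(BJ)/def2-TZVP//B3LYP-D3(BJ)/def2-SVP in the gas phase, in electronic energy, between the separate, relaxed molecules of the two sides. With B3LYP-D3(BJ)/def2-SVP as the reference, B3LYP-D3(BJ)/def2-TZVP//B3LYP-D3(BJ)/def2-SVP gives a barrier, counted from the separated molecules, that is 3.9 kcal/mol higher, in electronic energy in the gas phase.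

That basis set now serves another functional, and the computed result is a 20.9 kcal/mol barrier at PBE0-D3(BJ)/def2-TZVP//B3LYP-D3(BJ)/def2-SVP in the gas phase, in electronic energy, above the separated molecules. Beside it stands a reaction energy of -32.1 kcal/mol at PBE0-D3(BJ)/def2-TZVP//B3LYP-D3(BJ)/def2-SVP in the gas phase, in electronic energy, between the separate, relaxed molecules of the two sides. With B3LYP-D3(BJ)/def2-SVP as the reference, PBE0-D3(BJ)/def2-TZVP//B3LYP-D3(BJ)/def2-SVP moves the barrier, counted from the separated molecules, by no more than 0.6 kcal/mol, in electronic energy in the gas phase: the two values count as about the same.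

The final single point returns to the basis set of the geometry with a further functional and gives a 23.2 kcal/mol barrier at ωB97X-D/def2-SVP//B3LYP-D3(BJ)/def2-SVP in the gas phase, in electronic energy, above the separated molecules. For the whole step it gives a reaction energy of -35.4 kcal/mol at ωB97X-D/def2-SVP//B3LYP-D3(BJ)/def2-SVP in the gas phase, in electronic energy, between the separate, relaxed molecules of the two sides. With B3LYP-D3(BJ)/def2-SVP as the reference, ωB97X-D/def2-SVP//B3LYP-D3(BJ)/def2-SVP gives a barrier, counted from the separated molecules, that is 2.9 kcal/mol higher, in electronic energy in the gas phase.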